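The question is which end of `CC#[N+][O-]` bonds to which carbon of `C=C(SC)C(=O)OC`, and how high the barrier is on each of the two paths.

In `C[C:8]#[N+:9][O-:4]` the carbon C8 carries a methyl group and is joined to N9, which bears a formal positive charge; N9 is joined to O4, which bears a formal negative charge. In `COC(=O)[C:7](SC)=[CH2:6]` the double bond joins C7 and C6. C7 carries two groups, the methylthio group and the methyl ester group, and C6 is a bare methylene end. The chain C8, N9, O4 can lay its two ends across C7 and C6 in two ways, and each way closes a five-membered ring.

On the substituted carbon at carbon path, C8-C7 forms, O4-C6 forms, C8-N9 drops to a double bond and C7-C6 drops to a single bond, which gives `COC(=O)[C@@:7]1(SC)[CH2:6][O:4][N:9]=[C:8]1C`. On the substituted carbon at oxygen path, C8-C6 forms, O4-C7 forms, C8-N9 drops to a double bond and C6-C7 drops to a single bond, which gives `COC(=O)[C@@:7]1(SC)[CH2:6][C:8](C)=[N:9][O:4]1`. In both rings the methyl group stays on C8, and C7 keeps the methylthio and ester groups.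

The forecaster reasoned that the methyl group on C8 should keep away from the ester and methylthio groups on C7. It reasoned that the small oxygen end O4 could close on C7 and that C8 could go to the open methylene C6. The forecaster mistook C8 for the more nucleophilic end of the dipole, which in a nitrile oxide is the oxygen. The forecaster argued that conjugation with the ester group would put the largest lobe of the alkene's acceptor orbital on C6. The forecaster judged that the methylthio group would not reverse this polarisation. The forecaster expected that both considerations would favour the substituted carbon at oxygen path and that this path would have the lower barrier.

Unless something else is named, an energy here is an electronic energy at ωB97M-V/def2-TZVP on geometries from B3LYP-D3(BJ)/def2-SVP in the gas phase, and a barrier is counted from the separated molecules. Concerning the barriers of the two paths, the blind forecast that the substituted carbon at oxygen path would have the lower barrier does not hold: the barrier in electronic energy above the separated molecules at ωB97M-V/def2-TZVP//B3LYP-D3(BJ)/def2-SVP in the gas phase on the substituted carbon at oxygen path, 9.0 kcal/mol, and that on the substituted carbon at carbon path, 9.3 kcal/mol, are about the same.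

Next come the two saddle points. In both, the ester carbonyl group is s-trans to the reacting double bond beside it, and in each the reacting atoms form a ring of five atoms. The charges are IAO charges and the bond orders are of Wiberg's kind, in the IAO basis, at B3LYP-D3(BJ)/def2-SVP. In the optimised structures the forming bonds have lengths of 2.25 Å for C8-C7 and 2.08 Å for O4-C6 at the transition state of the substituted carbon at carbon path. Their counterparts have lengths of 2.13 Å for C8-C6 and 2.58 Å for O4-C7 at the transition state of the substituted carbon at oxygen path. Within this second pair, at the transition state of the substituted carbon at oxygen path, O4-C7 is less advanced than C8-C6. As for the position on the reaction path, the transition state is early in both paths.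

With both saddle points described, the two barriers can be set side by side: the barrier in electronic energy above the separated molecules at ωB97M-V/def2-TZVP//B3LYP-D3(BJ)/def2-SVP in the gas phase of the substituted carbon at carbon path and that of the substituted carbon at oxygen path lie 0.3 kcal/mol apart, which counts as about the same. The substituted carbon at oxygen path and the substituted carbon at carbon path lie too close to name a winner.

The charges at the two ends of the dipole come next. At the carbon end, the charge on C8 at the transition state of the substituted carbon at oxygen path, 0.05 e, is more negative than that at the transition state of the substituted carbon at carbon path, 0.08 e. At the oxygen end, the charge on O4 at the transition state of the substituted carbon at oxygen path, -0.34 e, is more negative than that at the transition state of the substituted carbon at carbon path, -0.30 e. The alkene carbons carry -0.20 e on C7 at the transition state of the substituted carbon at carbon path and -0.19 e on C6. In the other saddle point they carry -0.15 e on C7 at the transition state of the substituted carbon at oxygen path and -0.28 e on C6.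

Turning to the two ring products, the reaction energy in electronic energy between the separate, relaxed molecules of the two sides at ωB97M-V/def2-TZVP//B3LYP-D3(BJ)/def2-SVP in the gas phase on the substituted carbon at carbon path, -46.9 kcal/mol, is higher than that on the substituted carbon at oxygen path, -49.3 kcal/mol. The final comparison concerns the barriers once more: the barrier in electronic energy above the separated molecules at B3LYP-D3(BJ)/def2-SVP in the gas phase on the substituted carbon at carbon path, 5.5 kcal/mol, is higher than that on the substituted carbon at oxygen path, 2.6 kcal/mol.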